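`C1COC([CH2:4][OH:7])O1.COC[N:3]=[CH2:6]`

H4-C6 and H7-N3 have to form, H4-C4 and O7-H7 have to break, all in `C1COC([CH2:4][OH:7])O1.COC[N:3]=[CH2:6]>>C1COC([CH:4]=[O:7])O1.COC[NH:3][CH3:6]`. The step drawn here, read from left to right, is an uncatalysed transfer of two hydrogens from an alcohol to an imine.

On the left stands `[OH:7][CH2:4]C1OCCO1`: C4 carries O7 and H4 and hangs on a five-membered ring with two ring oxygens, and O7 carries H7. The partner is `[CH2:6]=[N:3]COC`, with a methoxymethyl group on N3 and a methylene end at C6. H4 has to travel from C4 to C6, and H7 from O7 to N3. C4-O7 rises to a double bond and C6-N3 drops to a single bond. The products are `O=CC1OCCO1` and `CNCOC`.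

The saddle point and the minima on both sides were optimised at B3LYP-D3(BJ)/def2-SVP; every other level here is a single point on those geometries. How high is the barrier at that level? And how far does the number differ at each of the others?

The level is B3LYP-D3(BJ)/def2-SVP in the gas phase, the energies are given in electronic energy and a barrier is counted from the separated molecules, unless something else is named. The starting figure from the calculation is a barrier of 17.0 kcal/mol at B3LYP-D3(BJ)/def2-SVP in the gas phase, in electronic energy, above the separated molecules. From here the list runs one functional after another, and one basis set after another inside each. The first single point gives a barrier of 18.6 kcal/mol at B3LYP-D3(BJ)/6-31G(d)//B3LYP-D3(BJ)/def2-SVP in the gas phase, in electronic energy, above the separated molecules. The second gives a barrier of 21.0 kcal/mol at PBE0-D3(BJ)/def2-TZVP//B3LYP-D3(BJ)/def2-SVP in the gas phase, in electronic energy, above the separated molecules. For the third, the computed value is a barrier of 21.6 kcal/mol at ωB97X-D/def2-SVP//B3LYP-D3(BJ)/def2-SVP in the gas phase, in electronic energy, above the separated molecules. The fourth brings a barrier of 25.5 kcal/mol at ωB97X-D/6-311+G(d,p)//B3LYP-D3(BJ)/def2-SVP in the gas phase, in electronic energy, above the separated molecules. The fifth brings a barrier of 26.3 kcal/mol at ωB97X-D/def2-TZVP//B3LYP-D3(BJ)/def2-SVP in the gas phase, in electronic energy, above the separated molecules.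

Now the two ends of the step, in the same order. What separates the two sides at each level? The starting figure here is a reaction energy of -3.3 kcal/mol at B3LYP-D3(BJ)/def2-SVP in the gas phase, in electronic energy, between the separate, relaxed molecules of the two sides. The first single point yields a reaction energy of -4.4 kcal/mol at B3LYP-D3(BJ)/6-31G(d)//B3LYP-D3(BJ)/def2-SVP in the gas phase, in electronic energy, between the separate, relaxed molecules of the two sides. The second yields a reaction energy of -2.6 kcal/mol at PBE0-D3(BJ)/def2-TZVP//B3LYP-D3(BJ)/def2-SVP in the gas phase, in electronic energy, between the separate, relaxed molecules of the two sides. The third has a reaction energy of -4.1 kcal/mol at ωB97X-D/def2-SVP//B3LYP-D3(BJ)/def2-SVP in the gas phase, in electronic energy, between the separate, relaxed molecules of the two sides. The fourth has a reaction energy of -3.3 kcal/mol at ωB97X-D/6-311+G(d,p)//B3LYP-D3(BJ)/def2-SVP in the gas phase, in electronic energy, between the separate, relaxed molecules of the two sides. The fifth ends the list with a reaction energy of -3.5 kcal/mol at ωB97X-D/def2-TZVP//B3LYP-D3(BJ)/def2-SVP in the gas phase, in electronic energy, between the separate, relaxed molecules of the two sides.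

Last, the shifts. How far does each barrier lie from the starting figure?

Taking the levels in the same order, from B3LYP-D3(BJ)/def2-SVP to B3LYP-D3(BJ)/6-31G(d)//B3LYP-D3(BJ)/def2-SVP the barrier, counted from the separated molecules, rises by 1.6 kcal/mol; both barriers are in electronic energy in the gas phase. For the second, from B3LYP-D3(BJ)/def2-SVP to PBE0-D3(BJ)/def2-TZVP//B3LYP-D3(BJ)/def2-SVP the barrier, counted from the separated molecules, rises by 4.0 kcal/mol; both barriers are in electronic energy in the gas phase. With the third, from B3LYP-D3(BJ)/def2-SVP to ωB97X-D/def2-SVP//B3LYP-D3(BJ)/def2-SVP the barrier, counted from the separated molecules, rises by 4.6 kcal/mol; both barriers are in electronic energy in the gas phase. For the fourth, from B3LYP-D3(BJ)/def2-SVP to ωB97X-D/6-311+G(d,p)//B3LYP-D3(BJ)/def2-SVP the barrier, counted from the separated molecules, rises by 8.5 kcal/mol; both barriers are in electronic energy in the gas phase. And for the fifth, from B3LYP-D3(BJ)/def2-SVP to ωB97X-D/def2-TZVP//B3LYP-D3(BJ)/def2-SVP the barrier, counted from the separated molecules, rises by 9.3 kcal/mol; both barriers are in electronic energy in the gas phase.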